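`Fc1ccccc1C[C:9]#[CH:4].C[S:2][OH:1]`

What does swapping the 2-fluorophenyl group for a methoxymethyl group do to this addition?

Start with what stays the same in both reactions. One partner is `C[S:2][OH:1]`, where S2 carries a methyl group and O1 carries H1. The other is a terminal alkyne with a hydrogen on C4 and a methylene on C9. The first reaction is drawn as `Fc1ccccc1C[C:9]#[CH:4].C[S:2][OH:1]>>C[S@:2](/[CH:4]=[CH:9]/Cc1ccccc1F)=[O:1]`, and the second as `COCC[C:9]#[CH:4].C[S:2][OH:1]>>COCC/[CH:9]=[CH:4]/[S@:2](C)=[O:1]`. Read across either arrow: C9-H1 forms, C4-S2 forms and O1-H1 breaks, all in the same step. C9-C4, drawn triple in the alkyne, is drawn double in the product, and S2-O1 goes from single to double.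

Now the one difference. In `[CH:4]#[C:9]Cc1ccccc1F` the methylene carries the 2-fluorophenyl group, and in `[CH:4]#[C:9]CCOC` it carries the methoxymethyl group. That methylene is next to C9, an atom that gains a bond. The varied group itself is bonded to none of the reacting atoms. Two questions are open, then. Does a change at that distance reach the barrier? And does it reach the bonds at the transition state?

Take the barrier. Before any energy, the convention: here the level is ωB97M-V/def2-TZVP//B3LYP-D3(BJ)/def2-SVP in the gas phase, energies are told in electronic energy and a barrier is measured from the complex of the two partners, save where something else is named. On that footing, from the 2-fluorophenyl member to the methoxymethyl member the barrier in electronic energy above the complex of the two partners at ωB97M-V/def2-TZVP//B3LYP-D3(BJ)/def2-SVP in the gas phase goes down by 1.8 kcal/mol, from 23.1 kcal/mol to 21.3 kcal/mol.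

Next, the two transition states, one at a time. The varied group's methylene sits on C9. The bond to ask about next is C9-H1, and with it O1-H1, the bond that H1 has to leave. One word on terms: by bond order is meant the Wiberg bond order in the IAO basis, at B3LYP-D3(BJ)/def2-SVP. As H1 passes from O1 to C9 in the first reaction, which of its two bonds has come further? O1-H1 and C9-H1 are about equally far along at the transition state of the 2-fluorophenyl member. And in the second reaction? At the transition state of the methoxymethyl member, O1-H1 and C9-H1 are about equally far along.

C4-S2 stands at the other end of the alkyne. Set the two transition states side by side now, with that bond in view as well: how long are the three bonds, how much of their change have they made, and how evenly? The two members are about the same in the C9-H1 distance, the C4-S2 distance, the O1-H1 distance, the mean share of their change in bond order that the three forming and breaking bonds have made and the synchronicity, all at the transition state.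

Where does each path end? The products are `C[S@@:2](=[O:1])/[CH:4]=[CH:9]/Cc1ccccc1F` and `COCC/[CH:9]=[CH:4]/[S@:2](C)=[O:1]`, each with sulfur on C4. For these two ends, the reaction energy in electronic energy between the minima at the two ends of the path at ωB97M-V/def2-TZVP//B3LYP-D3(BJ)/def2-SVP in the gas phase for the 2-fluorophenyl member, -24.0 kcal/mol, and that for the methoxymethyl member, -24.1 kcal/mol, are about the same.

Last, look at the barrier once more, from the calculation that optimised the structures. The 2-fluorophenyl member has a 20.6 kcal/mol barrier in electronic energy above the complex of the two partners at B3LYP-D3(BJ)/def2-SVP in the gas phase for the 2-fluorophenyl member. The methoxymethyl member has an 18.3 kcal/mol barrier in electronic energy above the complex of the two partners at B3LYP-D3(BJ)/def2-SVP in the gas phase for the methoxymethyl member.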